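`C1CC(/[CH:5]=[CH:4]/[O:1][CH2:6][C:7]#[CH:8])C1`

Look at what is drawn. A cyclobutane ring sits on C5, and C5 is doubly bonded to C4. C4 carries a hydrogen and O1, so this end of the molecule is an enol ether. O1 carries the methylene carbon C6, and C6 is joined to the alkyne carbon C7, with the terminal alkyne carbon C8 at the end of the chain. Here is the reaction: `C1CC(/[CH:5]=[CH:4]/[O:1][CH2:6][C:7]#[CH:8])C1>>C1CC([C@H:5]([CH:8]=[C:7]=[CH2:6])[CH:4]=[O:1])C1`. The step drawn here, read from left to right, is a propargyl Claisen-type [3,3]-sigmatropic rearrangement to an allene.

Now read the two sides against each other. C5-C8 forms and O1-C6 breaks. C4-O1 rises to a double bond, so O1 and C4 end up as an aldehyde, and C5-C4 drops to a single bond. C6-C7 rises to a double bond, C7-C8 drops from a triple to a double bond, and C6, C7 and C8 end up as the allene. C5 then carries the cyclobutane ring, the aldehyde carbon C4 and the allene carbon C8.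

What would you forecast from this alone? One would expect a single cyclic transition state, with one stage and no intermediate. The forecaster reasoned that O1-C6 would be weak relative to the forming C5-C8. It reasoned that the oxygen lone pair would push toward the carbonyl as C6 departed, and that O1-C6 would therefore break a little ahead of C5-C8. The forecaster judged that the transition state would be central. The barrier should be a bit harder to climb for the linear alkyne, which would have to bend to reach C5.

Now walk along the path. One convention for the energies: barriers are counted from the minimum at the reactant end of the path; unless something else is named they are given in electronic energy, in the gas phase, at B3LYP-D3(BJ)/def2-SVP. One for the bonds as well: bond orders are Wiberg bond orders in the IAO basis.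

Where does the transition state lie? The transition state lies at 41% of the stretch of the path in which the bonds change. On the placing of the saddle point, the blind forecast that the transition state would be central does not hold: judged by how far the bond changes have come at the transition state, 39% on average (under 40% early, over 60% late), the transition state is early; the per cent of the stretch says where it lies on the way, which is another measure.

How high is the climb to it? The calculation finds a 30.1 kcal/mol barrier in electronic energy above the minimum at the reactant end of the path at ωB97M-V/def2-TZVP//B3LYP-D3(BJ)/def2-SVP in the gas phase. The path's own figure is a 25.7 kcal/mol barrier in electronic energy above the minimum at the reactant end of the path at B3LYP-D3(BJ)/def2-SVP in the gas phase. The blind forecast of 30.0 kcal/mol for the barrier in electronic energy above the minimum at the reactant end of the path at B3LYP-D3(BJ)/def2-SVP in the gas phase came out 4.3 kcal/mol too high.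

And how many stages does the profile have? The blind forecast that the path would run in one stage holds: the path has a single stage.

Now the atoms. Watch C5 and C8 on one side, O1 and C6 on the other. For these two bonds, 50% into the stretch of the path in which the bonds change, the electronic energy at B3LYP-D3(BJ)/def2-SVP in the gas phase stands at 24.0 kcal/mol above the minimum at the reactant end of the path; C5-C8 is 2.10 Å long (bond order 0.47), O1-C6 is 1.91 Å long (0.37).

Do the two bonds change together or one after the other? C5-C8 is half changed at 52% of the stretch of the path in which the bonds change, and O1-C6 is half changed at 44% of that stretch. The blind forecast that O1-C6 would change before C5-C8 along the path has the numbers leaning its way: they put O1-C6 ahead, though not by enough on every measure for a firm call.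

Keep your eye on C5-C8 and O1-C6 once more: 97% into the stretch of the path in which the bonds change, the electronic energy at B3LYP-D3(BJ)/def2-SVP in the gas phase stands at 6.8 kcal/mol below the minimum at the reactant end of the path; C5-C8 is 1.59 Å long (bond order 0.91), O1-C6 is 2.42 Å long (0.03). At 97% of that stretch the path is not yet at its end: the energy there lies 17.3 kcal/mol above the minimum at the product end of the path. The step has a reaction energy in electronic energy between the minima at the two ends of the path at B3LYP-D3(BJ)/def2-SVP in the gas phase that comes to -24.1 kcal/mol.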